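`C/[C:2]([CH:8]=O)=[C:9](\O)[C:1]#N`

Look at the two carbons of the double bond in the reactant: C2 carries a methyl group and a formyl group, C9 a hydroxyl group and a cyano group. You can see the whole step in the drawing: `C/[C:2]([CH:8]=O)=[C:9](\O)[C:1]#N>>C[C:2]#[C:9]O.N#[C:1][CH:8]=O`. The bonds that change in this step: a carbon-carbon bond forms, two carbon-carbon bonds break and a carbon-carbon double bond becomes a triple bond; the members of its class, steps that start from one molecule, drawn from a public data set and recomputed here, share this pattern. The class takes in which changing bonds share an atom and leaves out all else in a structure; in size the members go up to 10 non-hydrogen atoms. Which carbons take part beyond the pair C2 and C9? There are two of them: C8, the carbon of the formyl group, which bears one hydrogen and a doubly bonded oxygen, and C1, the carbon of the cyano group, which is triply bonded to nitrogen. In the reactant, the one carbon neighbour of C1 is C9, and the carbon neighbours of C8 are limited to C2. What happens to these links? C9-C1 breaks, C2-C8 breaks, and C8-C1 forms as a new bond. At the saddle point, C1, C8, C2 and C9 make up a ring of four atoms. How many molecules does the step give? It gives two. One is a small alkyne whose new triple bond joins C2 and C9, with the methyl group on C2 and the hydroxyl group on C9. In the other, a new bond joins the formyl carbon C8 directly to the cyano carbon C1. B3LYP-D3(BJ)/def2-SVP, gas phase, for energies, geometries and harmonic frequencies alike; in this class one molecule passes through the saddle point, and both barriers count from the minimum at the reactant end of the path. A barrier with zero-point energy is the electronic barrier plus the change in the energy that vibrations retain at absolute zero. With zero-point energy the barrier of this step reads 92.8 kcal/mol, in electronic energy 96.0 kcal/mol: they differ by the correction, -3.2 kcal/mol. 52 steps of the class are counted: their median correction is -3.4 kcal/mol, and four of five run from -3.9 kcal/mol to -2.8 kcal/mol; this step's correction lies inside that range. For a further step of the class: its electronic barrier less 3.4 kcal/mol, margin 0.6 kcal/mol: enough in at least four of five counted steps. 96.0 kcal/mol less 3.4 kcal/mol leaves 92.6 kcal/mol; computed: 92.8 kcal/mol; the gap, 0.2 kcal/mol, lies inside the margin.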